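`CC(=O)N(C)[C:1](=[CH2:4])[CH-:3][N+:7](C)=[CH2:6]>>CC(=O)N(C)[C:1]1=[CH:3][N:7](C)[CH2:6][CH2:4]1`

`CC(C)(C)O[C:1](=[CH2:4])[CH-:3][N+:7](C)=[CH2:6]>>CC(C)(C)O[C:1]1=[CH:3][N:7](C)[CH2:6][CH2:4]1`

Taken from left to right as drawn, the one reaction is a 1,5-electrocyclisation of a C-vinyl azomethine ylide and so is the other.

Same in both: one skeleton, one set of labels, one set of bond changes. On the left-hand side of each member stands an open-chain ylide. Methylene carbon C4 is double-bonded to C1, C1 is singly bonded to C3, which bears the formal negative charge, and C3 is bonded to N7, which bears the formal positive charge. N7 carries a methyl group and is double-bonded to methylene carbon C6.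

The right-hand side of each member is a neutral five-membered ring with one nitrogen in it.

C6-C4 is the new bond, and it closes the chain into that ring. No pair of atoms loses its bond. C1-C4 drops to a single bond, N7-C6 drops to a single bond, and C3-C1 rises to a double bond. The formal charges on C3 and N7 are gone.

The one changed group sits on C1. The acetyl(methyl)amino member has the acetyl(methyl)amino group there, bound through its nitrogen; the tert-butoxy member has the tert-butoxy group, bound through its oxygen. On both sides of each reaction, the group stands on an atom whose bonds change, next to C4, one end of the new bond.

One definition serves both members: right-hand side less left-hand side, taken between the reactant and the product, each at its lowest located minimum; what is compared throughout is the electronic reaction energy in the gas phase; the same structures, those optimised at B3LYP-D3(BJ)/def2-SVP, are used at both levels; reaction energies are ranked with their signs, the more negative being the lower, and not ranked at 1.0 kcal/mol or less apart.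

The reaction energies at B3LYP/def2-SVP are -37.8 kcal/mol (the acetyl(methyl)amino member) and -36.2 kcal/mol (the tert-butoxy member): the acetyl(methyl)amino member is lower in reaction energy by 1.6 kcal/mol.

For the reaction energy at B3LYP-D3(BJ)/def2-SVP the calculation returns -37.5 kcal/mol for the acetyl(methyl)amino member and -35.6 kcal/mol for the tert-butoxy member; the difference comes to 1.9 kcal/mol, and the lower value belongs to the acetyl(methyl)amino member.

On paper, the tert-butoxy member's reaction forwards and the acetyl(methyl)amino member's backwards add up to an exchange, whose energy is the tert-butoxy member's reaction energy less the acetyl(methyl)amino member's.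

Putting B3LYP-D3(BJ)/def2-SVP in place of B3LYP/def2-SVP shifts the acetyl(methyl)amino member's reaction energy by +0.3 kcal/mol and the tert-butoxy member's by +0.6 kcal/mol; the difference between the two changes by 0.3 kcal/mol, from +1.6 kcal/mol to +1.9 kcal/mol.

For 122 pairs from 78 reactions of the class, one reaction energy shifts by 0.6 kcal/mol and a pair's difference by 0.2 kcal/mol (median sizes); in eight pairs out of ten the difference changes by 0.7 kcal/mol at most; ranking is possible at B3LYP/def2-SVP for 107 pairs: at B3LYP-D3(BJ)/def2-SVP the ranking comes out the same in 105, opposite in none, too close to call in 2; that count includes this pair.

Looking ahead to the next pair of this class, the difference at B3LYP/def2-SVP is kept as the estimate at B3LYP-D3(BJ)/def2-SVP, with 0.7 kcal/mol either way covering eight cases out of ten; the ranking is kept in 105 of 107 ranked pairs; single reaction energies are shifted at least twice as much, 0.6 kcal/mol against 0.2 kcal/mol in the median; the counts compare one setting with the other and give no verdict on either level.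

Held against that rule, this pair's difference changes by 0.3 kcal/mol, within the rule's 0.7 kcal/mol; the ranking is the same both times: the acetyl(methyl)amino member lies lower at B3LYP/def2-SVP and at B3LYP-D3(BJ)/def2-SVP.

How often such an estimate holds was counted on some computed cases of the class; for further cases it may hold less often.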